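`C[C:5]#[N+:2][O-:6].CN(c1ccc(C(F)(F)F)cc1)[C:7]#[N:8]>>CN(c1ccc(C(F)(F)F)cc1)[c:7]1[o:6][n:2][c:5](C)[n:8]1`

`N#C[C:5]#[N+:2][O-:6].CN(c1ccc(C(F)(F)F)cc1)[C:7]#[N:8]>>CN(c1ccc(C(F)(F)F)cc1)[c:7]1[o:6][n:2][c:5](C#N)[n:8]1`

The two reactions drawn here belong to one class: read from left to right, each is a 1,3-dipolar cycloaddition of a nitrile oxide to a cyano group.

One group separates the two drawings: the substituent on C5 of the nitrile oxide is a methyl group in the methyl member and a cyano group in the cyano member. Everything else is identical. In each nitrile oxide, C5 is triply bonded to N2, which carries the formal positive charge, and N2 is singly bonded to O6, which carries the formal negative charge. The partner in both reactions is `CN([C:7]#[N:8])c1ccc(C(F)(F)F)cc1`: a nitrogen bearing a methyl group, a benzene ring with a trifluoromethyl group opposite that nitrogen, and a cyano group in which C7 is triply bonded to N8. Two bonds form: C5-N8 and O6-C7. Nothing is drawn as breaking apart: C5-N2 drops to a double bond, and N8-C7 drops to a double bond. The changed group sits directly on C5, an atom that gains one of the new bonds. Each product holds a five-membered ring, running O6, N2, C5, N8, C7 and back to O6. C5 carries a methyl group in the product of the methyl member and a cyano group in the product of the cyano member. In both products, C7 carries the nitrogen with its methyl group and its substituted benzene ring.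

Two barriers that lie 1.0 kcal/mol or less apart count as too close to call; every barrier below is an electronic energy at B3LYP-D3(BJ)/def2-SVP; for either member a barrier is the height above the separated molecules; both media use one set of geometries, optimised in the gas phase.

The barriers in the gas phase are 8.1 kcal/mol for the methyl member and 11.5 kcal/mol for the cyano member; the methyl member's is the lower by 3.4 kcal/mol.

In a conductor-like polarizable continuum model of acetonitrile, the methyl member has a barrier of 13.9 kcal/mol and the cyano member one of 15.7 kcal/mol: the methyl member has the lower barrier, by 1.8 kcal/mol.

The barriers move by +5.8 kcal/mol for the methyl member and by +4.2 kcal/mol for the cyano member between the gas phase and the conductor-like model of acetonitrile; the gap, the cyano member's barrier less the methyl member's, goes from +3.4 kcal/mol to +1.8 kcal/mol: a move of 1.6 kcal/mol.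

Over 61 counted pairs, made of 47 reactions of this class, a barrier's move has a median size of 4.0 kcal/mol, a gap's move one of 0.2 kcal/mol, and eight of ten gaps move by no more than 0.8 kcal/mol; of the 45 pairs whose gap is called in the gas phase, the order in the conductor-like model of acetonitrile is the same in 39, the reverse in none and too close to call in 6; this pair is one of those counted.

If a further pair of this class is in question, take the gap in the gas phase as the estimate of the gap in the conductor-like model of acetonitrile, usually to within 0.8 kcal/mol; against a gap's 0.2 kcal/mol, a barrier's own median move is 4.0 kcal/mol: twice as much or more; these numbers leave aside how near the continuum model comes to the truth.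

With 1.6 kcal/mol, the move of this pair's gap lies beyond the allowance of 0.8 kcal/mol; the methyl member has the lower barrier in the gas phase and in the conductor-like model of acetonitrile alike: the order holds.

How often such an estimate holds was counted on some computed cases of the class; for further cases it may hold less often.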